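Which bonds have to be made and which broken in `FC(F)C[C:7]#[CH:8].C[BH:3]C>>C[B:3](C)/[CH:8]=[CH:7]/CC(F)F`? C8-B3 and C7-H3 must form, and B3-H3 must break.

As drawn, from left to right, this step is a hydroboration of an alkyne by a free monomeric borane, boron and hydrogen adding to one side over four centres.

What are the two molecules on the left? One is `[CH:8]#[C:7]CC(F)F`, a four-carbon alkyne. C8 is its terminal carbon and carries one hydrogen. C7 is the inner alkyne carbon and carries a methylene group, which leads on to a carbon with two fluorines. The other molecule is `C[BH:3]C`, in which B3 carries two methyl groups and H3.

What stands on the right? There is one molecule, `C[B:3](C)/[CH:8]=[CH:7]/CC(F)F`, an alkene. C8-C7 is drawn triple on the left and double here.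

What sits at the reacting atoms in the product? C8 carries B3 and its own hydrogen. C7 carries the methylene group and the former H3, which passes from B3. B3 has three carbon neighbours, C8 and the two methyl carbons.

A reaction energy is the difference between the separate, relaxed molecules of the two sides; one set of geometries, optimised at B3LYP-D3(BJ)/def2-SVP, serves both levels; the comparison is of electronic energies in the gas phase.

This step's reaction energy is -49.5 kcal/mol at M06-2X/def2-TZVP and -51.4 kcal/mol at ωB97M-V/def2-TZVP; the shift is -1.9 kcal/mol.

For this class (104 counted steps), shifts run from -2.3 kcal/mol to -1.4 kcal/mol in eight cases of ten, with a median of -1.9 kcal/mol; this step, one of those counted, lies inside that span.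

For a further step in this class, the reaction energy at ωB97M-V/def2-TZVP is estimated as the one at M06-2X/def2-TZVP less 1.9 kcal/mol, allowing 0.5 kcal/mol, that span's farthest reach from its median; such a margin covers the move from one level to the other and says nothing of the error left at the second.

On this step -49.5 kcal/mol less 1.9 kcal/mol gives -51.4 kcal/mol, which is the value computed at ωB97M-V/def2-TZVP to the tenth.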